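`C[C:6](C(=O)N[CH:1](N)[OH:3])=[O:4]`

The bonds to be made, C6-H1 and O4-H3, and the bonds to be broken, C1-H1 and O3-H3, are read off the drawn reaction `C[C:6](C(=O)N[CH:1](N)[OH:3])=[O:4]>>C[CH:6](C(=O)N[C:1](N)=[O:3])[OH:4]`. A class here gathers steps in which the same bonds change; in this step a carbon-hydrogen bond forms, a hydrogen-oxygen bond forms, a carbon-hydrogen bond breaks, a hydrogen-oxygen bond breaks, a carbon-oxygen single bond becomes a double bond and a carbon-oxygen double bond becomes a single bond; its fellow members are steps that start from one molecule, from two public data sets, recomputed here. The sorting looks at the changing bonds and at which of them share an atom, at nothing beyond in the molecule; the members hold up to 10 non-hydrogen atoms.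

What is the reactant? It is a single open-chain molecule, and the product is an isomer of it.

What sits at the two reacting carbons? C6 is a ketone carbon: it bears a methyl group and the carbon of an amide carbonyl group, and O4 is doubly bonded to it. C1 bears the amide nitrogen, an amino group, H1 and the hydroxyl oxygen O3, which carries H3. The amide carbon and the amide nitrogen stand between C6 and C1.

Which way do the carbon-oxygen bonds change? C1-O3 rises to a double bond, and C6-O4 drops to a single bond.

What is new in the product? C6 now bears the former H1 and a hydroxyl group made of O4 and the former H3. C1 is now a carbonyl carbon, with O3 as its carbonyl oxygen, between the amino group and the amide nitrogen.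

What shape do the reacting atoms take at the saddle point? There C1, H1, C6, O4, H3 and O3 form a ring of six atoms.

Electronic energies in the gas phase, barriers from the minimum at the reactant end of the path; both levels on geometries from B3LYP-D3(BJ)/def2-SVP. 39.3 kcal/mol at M06-2X/def2-TZVP, 38.5 kcal/mol at ωB97M-V/def2-TZVP: this step's barrier moves by -0.8 kcal/mol between the two. Of its class 80 steps are computed alike: for them that move has a median of -0.9 kcal/mol, and eight of ten lie between -1.5 kcal/mol and -0.3 kcal/mol: this step lies inside that span. The barrier at ωB97M-V/def2-TZVP of a next step computed alike is estimated by its barrier at M06-2X/def2-TZVP with the class's median added, give or take 0.6 kcal/mol: eight of ten or more of the counted steps lay inside. With nothing added this step's barriers at M06-2X/def2-TZVP and at ωB97M-V/def2-TZVP lie 0.8 kcal/mol apart; adding the median gives 38.4 kcal/mol and leaves 0.1 kcal/mol: within the allowance. The 80 steps counted include this step.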